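Look first at what sits around the reacting atoms. The reactant is `C[C:7](O)(/[N:3]=[CH:2]\N)[OH:1]`, and the product is `C/[C:7](O)=[N:3]\[CH:2](N)[OH:1]`. C7 carries a methyl group, a second hydroxyl group, the hydroxyl oxygen O1, and N3. N3 is doubly bonded to C2, and C2 bears a hydrogen and an amino group. What has to happen? The hydroxyl group moves across. C2-O1 forms. C7-O1 breaks. C2-N3 drops to a single bond. C7-N3 rises to a double bond. The four reacting atoms C7, N3, C2 and O1 make up a ring of four atoms at the transition state.

What would you say with the structures alone in front of you? A forecaster tried exactly that. The forecaster reasoned that the second hydroxyl group on C7 could lend its lone pair while the old bond to O1 stretches, and that N3 would help in the same way. The forecaster thought the amino group would make C2 a reluctant partner for the incoming oxygen. It therefore expected C7-O1 to change before C2-O1. The forecaster argued that the lone pairs on O1 should let it start bonding to C2 while still partly attached to C7, so that the path would run in one stage. The forecaster judged that the four-membered arrangement should cost energy and that the support at C7 should give some of it back. It expected the transition state to be central.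

Now walk the path with me from the reactant end. Two conventions before any number. On energies, unless something else is named, an energy here is an electronic energy at B3LYP-D3(BJ)/def2-SVP in the gas phase, and a barrier is counted from the minimum at the reactant end of the path. On bonding, the bond orders are of Wiberg's kind, in the IAO basis.

Where do the atoms stand near the start of the stretch? Keep your eye on O1 and its two carbon neighbours: 5% into the stretch of the path in which the bonds change, the electronic energy at B3LYP-D3(BJ)/def2-SVP in the gas phase stands at 35.3 kcal/mol above the minimum at the reactant end of the path; C2-O1 is 2.37 Å long (bond order 0.04), C7-O1 is 1.54 Å long (0.83).

How high is the top? The path passes over a barrier in electronic energy above the minimum at the reactant end of the path at B3LYP-D3(BJ)/def2-SVP in the gas phase that comes to 57.1 kcal/mol. A second treatment on the same geometries yields a barrier in electronic energy above the minimum at the reactant end of the path at ωB97M-V/def2-TZVP//B3LYP-D3(BJ)/def2-SVP in the gas phase that comes to 58.5 kcal/mol. As for the height, the blind forecast of 36.0 kcal/mol for the barrier in electronic energy above the minimum at the reactant end of the path at B3LYP-D3(BJ)/def2-SVP in the gas phase came out 21.1 kcal/mol too low.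

Where on the stretch does that top lie? The transition state comes at 49% of the stretch of the path in which the bonds change. The blind forecast that the transition state would be central holds: judged by how far the bond changes have come, the transition state is central.

Now the sequence of the two bonds to O1. C7-O1 is half changed at 43% of the stretch of the path in which the bonds change, and C2-O1 is half changed at 57% of that stretch. The blind forecast that C7-O1 would change before C2-O1 along the path has the numbers leaning in its favour: they put C7-O1 ahead, though not by enough on every measure for a firm call.

And the number of stages? On that count, the forecast that the path would run in one stage holds: the path has a single stage.

Go on to the product end and look again at the same oxygen and the same two carbons: 98% into the stretch of the path in which the bonds change, the electronic energy at B3LYP-D3(BJ)/def2-SVP in the gas phase stands at 34.7 kcal/mol above the minimum at the reactant end of the path; C2-O1 is 1.54 Å long (bond order 0.83), C7-O1 is 2.31 Å long (0.03).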